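`CC(=O)[C:9](C)=[N+:3]=[N-:6].FC(F)(F)[C:5]#[CH:7]`

Let us draw the ring of atoms in which the bonds change: C9, N3, N6, C5, C7. At the saddle point these five reacting atoms close a ring, with the acetyl carbonyl group s-trans to the C9-N3 double bond. Three of them come from `CC(=O)[C:9](C)=[N+:3]=[N-:6]`, where C9 carries a methyl group and an acetyl group, N3 bears the formal positive charge and N6, at the end of the chain, the negative one. The other two come from `FC(F)(F)[C:5]#[CH:7]`, where C5 holds the trifluoromethyl group and C7 holds the one hydrogen of the alkyne.

Now we connect the ends. C9-C7 forms, and N6-C5 forms. In the drawing, C9-N3 drops to a single bond, and the triple bond C7-C5 is left as a double bond. What we get is `CC(=O)[C@:9]1(C)[N:3]=[N:6][C:5](C(F)(F)F)=[CH:7]1`, with C9 now bound to four neighbours and the trifluoromethyl group next to N6.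

The whole step is `CC(=O)[C:9](C)=[N+:3]=[N-:6].FC(F)(F)[C:5]#[CH:7]>>CC(=O)[C@:9]1(C)[N:3]=[N:6][C:5](C(F)(F)F)=[CH:7]1`. The saddle point and the minima on both sides are optimised at B3LYP-D3(BJ)/def2-SVP, and every other level we bring in is a single point on those structures.

So here are our questions. How high is the barrier at the geometry's own level? What do the other levels make of it? And by how much does each of them differ from the first?

Before any energy goes on the board, we fix the convention: what follows is electronic energy at B3LYP-D3(BJ)/def2-SVP in the gas phase wherever nothing else is named, with each barrier counted from the separated molecules.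

For the climb to the saddle point the calculation gives a 9.3 kcal/mol barrier in electronic energy above the separated molecules at B3LYP-D3(BJ)/def2-SVP in the gas phase. Keeping the same name but the other basis set, we write an 8.1 kcal/mol barrier in electronic energy above the separated molecules at B3LYP-D3(BJ)/6-31G(d)//B3LYP-D3(BJ)/def2-SVP in the gas phase. The third level on our board yields a 10.4 kcal/mol barrier in electronic energy above the separated molecules at M06-2X/6-31G(d)//B3LYP-D3(BJ)/def2-SVP in the gas phase.

The reaction energies get a corner of their own. We start with a -50.1 kcal/mol reaction energy in electronic energy between the separate, relaxed molecules of the two sides at B3LYP-D3(BJ)/def2-SVP in the gas phase. Next to it stands a -52.8 kcal/mol reaction energy in electronic energy between the separate, relaxed molecules of the two sides at B3LYP-D3(BJ)/6-31G(d)//B3LYP-D3(BJ)/def2-SVP in the gas phase. The third entry is a -55.9 kcal/mol reaction energy in electronic energy between the separate, relaxed molecules of the two sides at M06-2X/6-31G(d)//B3LYP-D3(BJ)/def2-SVP in the gas phase.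

Now the shifts, in the same order of levels. Going from B3LYP-D3(BJ)/def2-SVP to B3LYP-D3(BJ)/6-31G(d)//B3LYP-D3(BJ)/def2-SVP, in electronic energy in the gas phase, lowers the barrier, counted from the separated molecules, by 1.1 kcal/mol. Going from B3LYP-D3(BJ)/def2-SVP to M06-2X/6-31G(d)//B3LYP-D3(BJ)/def2-SVP, in electronic energy in the gas phase, raises the barrier, counted from the separated molecules, by 1.2 kcal/mol.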